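`COC[CH2:6][C:7]Cl`

The bond H6-C7 has to be made and the bond H6-C6 has to be broken in `COC[CH2:6][C:7]Cl>>COC/[CH:6]=[CH:7]\Cl`. The step drawn here, read from left to right, is a 1,2-shift of hydrogen in a singlet carbene.

A sceptic starts by counting what is attached to what. In `COC[CH2:6][C:7]Cl`, C7 carries the chlorine and one bond to carbon, the bond to C6, and no hydrogen at all. C6 carries H6, a second hydrogen and the methylene group that leads to the methoxy oxygen. In `COC/[CH:6]=[CH:7]\Cl`, C7 carries the chlorine, C6 and the former H6, while C6 keeps its second hydrogen and the same methylene group. So H6 has to travel from one carbon to its neighbour, and no other atom changes its partner. C6-C7 rises to a double bond in the drawing. The chlorine stays on C7, and the methoxy end takes no part in the drawn bond changes.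

The drawing names the bonds and leaves the rest open: how the atoms stand along the way, and how high the path goes. Those answers need numbers, and numbers need a convention. What follows is electronic energy at B3LYP-D3(BJ)/def2-SVP in the gas phase wherever nothing else is named, with each barrier counted from the minimum at the reactant end of the path. By bond order is meant the Wiberg bond order in the IAO basis, by charge the IAO charge.

Take H6 itself: how far does it stand from C7, and what is there of H6-C6, at a point close to the start of the stretch? In the calculation, 3% into the stretch of the path in which the bonds change, the electronic energy at B3LYP-D3(BJ)/def2-SVP in the gas phase stands at 1.4 kcal/mol above the minimum at the reactant end of the path; H6-C7 is 1.87 Å long (bond order 0.09), H6-C6 is 1.13 Å long (0.83).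

Where along the motion of H6 does the transition state lie? On the computed path, the transition state comes at 51% of the stretch of the path in which the bonds change.

How high is the climb to that saddle point? The calculation finds a barrier of 9.4 kcal/mol in electronic energy above the minimum at the reactant end of the path at B3LYP-D3(BJ)/def2-SVP in the gas phase. Beside it stands a barrier of 8.6 kcal/mol in electronic energy above the minimum at the reactant end of the path at ωB97M-V/def2-TZVP//B3LYP-D3(BJ)/def2-SVP in the gas phase.

What are H6-C7 and H6-C6 at the top? Along the path, 51% into the stretch of the path in which the bonds change, the electronic energy at B3LYP-D3(BJ)/def2-SVP in the gas phase stands at 9.4 kcal/mol above the minimum at the reactant end of the path; H6-C7 is 1.35 Å long (bond order 0.42), H6-C6 is 1.29 Å long (0.49).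

Is that transition state to be called early, central or late? Judged by how far the bond changes have come at the transition state, 44% on average (under 40% early, over 60% late), the transition state is central; the per cent of the stretch says where it lies on the way, which is another measure. Along the path the bonds change in one stage.

One more look at H6, beyond the saddle point: what remains of H6-C6, and what has H6-C7 become? Here the calculation has it that 99% into the stretch of the path in which the bonds change, the electronic energy at B3LYP-D3(BJ)/def2-SVP in the gas phase stands at 20.7 kcal/mol below the minimum at the reactant end of the path; H6-C7 is 1.13 Å long (bond order 0.89), H6-C6 is 1.77 Å long (0.05). The point at 99% of that stretch is not the path's end: its energy stands 39.8 kcal/mol above the minimum at the product end of the path. Across the whole step the calculation gives a reaction energy of -60.5 kcal/mol in electronic energy between the minima at the two ends of the path at B3LYP-D3(BJ)/def2-SVP in the gas phase.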